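Each reaction pairs methanol, `CO`, with an imine. In `[CH2:2]=[N:6]C(C)C` the nitrogen N6 carries an isopropyl group, and in `[CH2:2]=[N:6]CC(=O)OC` it carries a (methoxycarbonyl)methyl group, with a single methylene carbon between N6 and the ester group. The imine carbon C2 is a bare methylene end in both. The one change sits directly on N6, an atom that gains a bond. The whole reaction, written here for the isopropyl member, is `[CH3:3][OH:5].CC(C)[N:6]=[CH2:2]>>[CH2:3]=[O:5].CC(C)[NH:6][CH3:2]`. H3-C2 and H5-N6 form, and H3-C3 and O5-H5 break. C3-O5 rises to a double bond and C2-N6 drops to a single bond.

What should the group on N6 do to the barrier? The forecaster pictured a coupled step with a proton going to N6 and a hydride going to C2. The forecaster reasoned that electron density on N6 would help. The isopropyl group was thought to release density and raise the basicity of N6. The ester group should lower that basicity and make the proton transfer less favourable. It should also make C2 a better hydride acceptor, which the forecaster thought would partly compensate. The forecaster judged that the proton-acceptor character of N6 would dominate. The forecaster expected the isopropyl member to have the lower barrier and guessed a size for the gap.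

Energies are given in electronic energy at ωB97M-V/def2-TZVP//B3LYP-D3(BJ)/def2-SVP in the gas phase, unless something else is named, and a barrier is counted from the separated molecules. The blind forecast that the isopropyl member would have the lower barrier does not hold: the barrier in electronic energy above the separated molecules at ωB97M-V/def2-TZVP//B3LYP-D3(BJ)/def2-SVP in the gas phase for the (methoxycarbonyl)methyl member, 27.5 kcal/mol, is lower than that for the isopropyl member, 30.1 kcal/mol. On the size of the gap, the blind forecast of 1.5 kcal/mol for the gap by which the isopropyl member would lie below the other, both barriers taken in electronic energy above the separated molecules at ωB97M-V/def2-TZVP//B3LYP-D3(BJ)/def2-SVP in the gas phase, came out 4.1 kcal/mol too large. Between the two members, the barrier in electronic energy above the separated molecules at ωB97M-V/def2-TZVP//B3LYP-D3(BJ)/def2-SVP in the gas phase of the isopropyl member lies 2.6 kcal/mol above that of the (methoxycarbonyl)methyl member.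

What does the transition state look like around N6? The bond to ask about here is H5-N6, at the atom bearing the group, then O5-H5, and then the two bonds of H3. The optimised structure has 1.54 Å for H3-C2 and 1.13 Å for H5-N6 and 1.27 Å for H3-C3 and 1.39 Å for O5-H5 at the transition state of the isopropyl member. Beside it stand 1.52 Å for H3-C2 and 1.16 Å for H5-N6 and 1.27 Å for H3-C3 and 1.34 Å for O5-H5 at the transition state of the (methoxycarbonyl)methyl member. For O5-H5 the two can be set directly against each other: O5-H5 at the transition state of the isopropyl member, 1.39 Å, is longer than that bond at the transition state of the (methoxycarbonyl)methyl member, 1.34 Å.

How far has each bond come, and how evenly? The bond orders are of Wiberg's kind, in the IAO basis, at B3LYP-D3(BJ)/def2-SVP. The two members are about the same in the H3-C2 distance, the H5-N6 distance, the H3-C3 distance, the share of its change in bond order that H3-C2 has made, the share of its change in bond order that H5-N6 has made, the share of its change in bond order that H3-C3 has made and the share of its change in bond order that O5-H5 has made, all at the transition state. Taking H5-N6 as the yardstick, O5-H5 and H5-N6 are about equally far along at the transition state of the isopropyl member, and at the transition state of the isopropyl member, H5-N6 is further along than H3-C2. For the hydrogen H3, H3-C3 and H3-C2 are about equally far along at the transition state of the isopropyl member. The same questions go to the other group: at the transition state of the (methoxycarbonyl)methyl member, O5-H5 and H5-N6 are about equally far along, and H5-N6 is further along than H3-C2 at the transition state of the (methoxycarbonyl)methyl member. And for H3, at the transition state of the (methoxycarbonyl)methyl member, H3-C3 and H3-C2 are about equally far along. The transition state is central in both members.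

Where does the step end? The reaction energy in electronic energy between the separate, relaxed molecules of the two sides at ωB97M-V/def2-TZVP//B3LYP-D3(BJ)/def2-SVP in the gas phase for the isopropyl member, -2.0 kcal/mol, is higher than that for the (methoxycarbonyl)methyl member, -6.3 kcal/mol.

How far does the gap between the barriers hang on the method? The barrier in electronic energy above the separated molecules at B3LYP-D3(BJ)/def2-SVP in the gas phase for the isopropyl member, 18.3 kcal/mol, is higher than that for the (methoxycarbonyl)methyl member, 15.2 kcal/mol.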